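Start with the groups on and next to the reacting atoms in `C[BH-:9](C)/[O+:5]=[CH:6]/Cc1cccc(C#N)c1>>C[B:9](C)[O:5][CH2:6]Cc1cccc(C#N)c1`. The step drawn here, read from left to right, is a hydride shift from boron to carbon in the Lewis adduct of a borane and a carbonyl compound. On the left, B9 holds two methyl groups and H9, and its fourth bond goes to O5. The drawing puts a formal negative charge on B9 and a formal positive charge on O5. O5 is double-bonded to C6, the aldehyde carbon, which carries one hydrogen of its own and a methylene group. That methylene group links C6 to a benzene ring, and the ring has a cyano group meta to the methylene carbon. In the step, H9 passes from B9 to C6: H9-C6 forms and B9-H9 breaks. C6-O5 drops to a single bond. On the right, C6 is a second methylene carbon, with the former H9 and its original hydrogen on it. Both formal charges are gone, and B9 has three bonds. O5 links B9 to C6 through two single bonds. No structure was relaxed in a solvent model: each such model acts on the gas-phase geometries as they are; each barrier stands above the reactant at its lowest located minimum; the barriers told here are electronic energies, all at B3LYP-D3(BJ)/def2-SVP. This step's barrier is 13.3 kcal/mol in a conductor-like polarizable continuum model of acetonitrile and 14.1 kcal/mol in the SMD (solvation model based on density) continuum model of acetonitrile; the shift with the change of model is +0.8 kcal/mol. In the class as counted, 257 steps, eight of ten shifts lie from +0.3 kcal/mol to +0.8 kcal/mol, around a median of +0.6 kcal/mol; this step is one of the counted; it lies at the upper edge of that span. For a further step that belongs to this class, to get the barrier in the SMD model of acetonitrile, add 0.6 kcal/mol to the one in the conductor-like model of acetonitrile, plus or minus 0.3 kcal/mol, the farthest that the span runs from its median; the margin takes up the spread of the shift: how near a continuum model comes to a real solvent is another matter. This step's barrier by the rule is 13.3 kcal/mol plus 0.6 kcal/mol, which is 13.9 kcal/mol; in the SMD model of acetonitrile the calculation finds 14.1 kcal/mol, and that leaves 0.2 kcal/mol, inside the margin; without the 0.6 kcal/mol of the rule the gap is 0.8 kcal/mol.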